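`N#CC[C:3](CC#N)=[S+:9][O-:8].c1coc([C:2]#[CH:1])n1`

One molecule has two cyanomethyl groups on C3, and C3 is double-bonded to S9, which carries O8. The drawing puts a formal positive charge on S9 and a formal negative charge on O8. In the other molecule an oxazole ring sits on C2 of a triple bond, and C1 at the far end bears a hydrogen. The step as drawn is `N#CC[C:3](CC#N)=[S+:9][O-:8].c1coc([C:2]#[CH:1])n1>>N#CC[C:3]1(CC#N)[S:9][O:8][CH:1]=[C:2]1c1ncco1`. The step drawn here, read from left to right, is a 1,3-dipolar cycloaddition of a sulfine (a thiocarbonyl oxide) to an alkyne.

Which bonds have to change? Two bonds form, C3-C2 and O8-C1. C3-S9 drops to a single bond, and C2-C1 drops to a double bond. The drawn product has a ring of five atoms.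

What would one expect from these structures? The forecaster reasoned that the stiff triple bond would pay for its lost pi bonding before any reward came. It also expected the two groups on C3 to hinder the approach, and it thought the polarity match between the partners would help somewhat. For the energy of the whole step, the forecaster reasoned that trading two pi bonds for two sigma bonds should pay strongly, with a new carbon-carbon double bond conjugated to the oxazole ring. It expected the weak sulfur-oxygen single bond and the stabilisation lost by the sulfine to give some of that back, so the step should be clearly downhill without being extreme.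

How high is the barrier? What follows is electronic energy at ωB97M-V/def2-TZVP on geometries from B3LYP-D3(BJ)/def2-SVP in the gas phase wherever nothing else is named, with each barrier counted from the separated molecules. The calculation finds a barrier in electronic energy above the separated molecules at ωB97M-V/def2-TZVP//B3LYP-D3(BJ)/def2-SVP in the gas phase that comes to 17.3 kcal/mol. The blind forecast of 24.0 kcal/mol for the barrier in electronic energy above the separated molecules at ωB97M-V/def2-TZVP//B3LYP-D3(BJ)/def2-SVP in the gas phase was 6.7 kcal/mol too high.

From where is the climb counted? The climb also comes out as a barrier in electronic energy above the complex of the two partners at ωB97M-V/def2-TZVP//B3LYP-D3(BJ)/def2-SVP in the gas phase that comes to 26.6 kcal/mol.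

What do other levels make of the same structures? On the geometries optimised at B3LYP-D3(BJ)/def2-SVP, the saddle point's and those of the minima on both sides, the barrier in electronic energy above the separated molecules in the gas phase comes to 5.9 kcal/mol at B3LYP-D3(BJ)/def2-SVP, 9.3 kcal/mol at M06-2X/6-31G(d), 5.4 kcal/mol at PBE0-D3(BJ)/def2-SVP, 20.3 kcal/mol at ωB97X-D/def2-TZVP and 17.3 kcal/mol at ωB97M-V/def2-TZVP. Each of the other levels can then be set beside the level that made the geometries. First, set against B3LYP-D3(BJ)/def2-SVP, M06-2X/6-31G(d)//B3LYP-D3(BJ)/def2-SVP raises the barrier, counted from the separated molecules, by 3.4 kcal/mol, both in electronic energy in the gas phase. Next, set against B3LYP-D3(BJ)/def2-SVP, ωB97X-D/def2-TZVP//B3LYP-D3(BJ)/def2-SVP raises the barrier, counted from the separated molecules, by 14.4 kcal/mol, both in electronic energy in the gas phase. Last, set against B3LYP-D3(BJ)/def2-SVP, PBE0-D3(BJ)/def2-SVP//B3LYP-D3(BJ)/def2-SVP moves the barrier, counted from the separated molecules, by 0.5 kcal/mol, which counts as about the same, both in electronic energy in the gas phase.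

Where does the step lead? The two sides differ by a -61.5 kcal/mol reaction energy in electronic energy between the separate, relaxed molecules of the two sides at ωB97M-V/def2-TZVP//B3LYP-D3(BJ)/def2-SVP in the gas phase. The blind forecast of -30.0 kcal/mol for the reaction energy in electronic energy between the separate, relaxed molecules of the two sides at ωB97M-V/def2-TZVP//B3LYP-D3(BJ)/def2-SVP in the gas phase was 31.5 kcal/mol too high. The path has a -52.1 kcal/mol reaction energy in electronic energy between the minima at the two ends of the path at ωB97M-V/def2-TZVP//B3LYP-D3(BJ)/def2-SVP in the gas phase. The same path also shows a -60.5 kcal/mol reaction energy in electronic energy between the minima at the two ends of the path at B3LYP-D3(BJ)/def2-SVP in the gas phase.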